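The bonds to be made and broken in `Clc1ccc([C:5]2=[CH:4][CH2:3]C[CH2:7]2)cc1>>Clc1ccc([C:5]2=[CH:7]C[CH:3]=[CH:4]2)cc1.[H][H]` are three: H3-H7 forms, and H3-C3 and C7-H7 break. The step drawn here, read from left to right, is a loss of dihydrogen from a five-membered ring (a 1,4-elimination across the ring). The reactant is a cyclopentene with a para-chlorophenyl group on one of its two alkene carbons. Walk round the ring from that carbon and the reacting atoms come up in turn. C5 carries the aryl group, bears no hydrogen and has its double bond to C4. C4 bears one hydrogen and is singly bonded to C3. C3 is a ring methylene carbon, holding H3 and one further hydrogen. From C3 the ring runs through an unlabelled methylene carbon to C7, a second reacting methylene carbon, which holds H7 and one further hydrogen and is singly bonded back to C5. The two departing hydrogens therefore stand on different carbons, one on each flank of the alkene, and those two carbons are linked through the unlabelled methylene as well. That methylene carbon keeps both its hydrogens, and none of its bonds is on the list of changes. The aryl ring and its chlorine, which stands para to the cyclopentene, also stay as drawn. Inside the ring, C4-C5 drops to a single bond, and C3-C4 and C5-C7 each rise to a double bond. New in the organic product is a cyclopentadiene ring, in which C3 and C7 each bear one hydrogen; H3 and H7 leave as a separate molecule of dihydrogen. Gas phase, electronic energies, barriers from the reactant at its lowest located minimum; the geometries come from B3LYP-D3(BJ)/def2-SVP. At B3LYP/def2-SVP this step's barrier is 63.2 kcal/mol, at B3LYP-D3(BJ)/def2-SVP 61.2 kcal/mol: a move by -2.0 kcal/mol. In its class, 149 steps computed alike, the same change comes to -1.5 kcal/mol in the median and to between -2.1 kcal/mol and -0.9 kcal/mol in eight of ten: this step lies inside that span. In eight of ten or more of these steps the class's median, added to the barrier at B3LYP/def2-SVP, gave the barrier at B3LYP-D3(BJ)/def2-SVP to within 0.6 kcal/mol: on a next step of the class computed alike allow for that much. For this step the sum is 61.7 kcal/mol and the barrier at B3LYP-D3(BJ)/def2-SVP 61.2 kcal/mol: 0.5 kcal/mol apart, within the allowance.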